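Step notes, starting from the groups at the reacting atoms as drawn. In `[H]/N=C(/C)C#[C:3][CH2:5][NH2:6]`, an open chain, C5 is a methylene carbon bearing the amino group on N6, and H5 is one of its two hydrogens. C5 is bonded to C3, one end of the carbon-carbon triple bond, and C3 bears no hydrogen. The other end of that triple bond carries a carbon with a methyl group and an imine nitrogen, which has a hydrogen of its own. The reaction as drawn: `[H]/N=C(/C)C#[C:3][CH2:5][NH2:6]>>[NH2+:6]=[CH-:5].[H]/N=C(/C)C#[CH:3]`.

A class here gathers steps in which the same bonds change; in this step a carbon-hydrogen bond forms, a carbon-carbon bond breaks, a carbon-hydrogen bond breaks and a carbon-nitrogen single bond becomes a double bond; its fellow members are steps that start from one molecule, from two public data sets, recomputed here. Of a structure only the changing bonds, and which of them have an atom in common, decide on membership; 10 non-hydrogen atoms is the largest member's size.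

H5 starts on C5 and ends on C3: C5-H5 breaks and C3-H5 forms. C5-C3 breaks in the same step, and that splits the one reactant molecule into two product molecules. At the saddle point C3, C5 and H5 form a three-membered ring, with N6 outside it. C5-N6 rises to a double bond. One product is `[CH-:5]=[NH2+:6]`, where C5 now bears one hydrogen and a formal negative charge, and N6 bears two hydrogens and a formal positive charge. The other product is the terminal alkyne `[H]/N=C(/C)C#[CH:3]`, where the new thing is the former H5 on C3.

B3LYP-D3(BJ)/def2-SVP for energies, geometries and harmonic frequencies alike, an ideal gas at 298.15 K and 1 atm; in this class one molecule passes through the saddle point, and barriers count from the minimum at the reactant end of the path. Zero-point energy, thermal enthalpy and entropy all change on the way up; the first two changes, and minus the temperature times the third, make the electronic barrier a free energy of activation. This step has an electronic barrier of 74.6 kcal/mol; in free energy it stands at 68.5 kcal/mol: a correction of -6.1 kcal/mol. 89 of this class's steps give a median correction of -5.5 kcal/mol; their middle four fifths span -6.4 kcal/mol to -4.3 kcal/mol; the step told here lies inside that range. A margin of 1.2 kcal/mol around the electronic barrier less 5.5 kcal/mol took in at least four in five of these steps: keep it for a further step. Checked on this step itself: 69.1 kcal/mol from the rule, 68.5 kcal/mol from the calculation, a distance of 0.6 kcal/mol, inside the margin.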